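I start from the drawing, with the groups around the reacting atoms: `c1ccc([C:5]#[N+:7][S-:3])cc1.CCOC[C:6]#[CH:2]>>CCOC[c:6]1[s:3][n:7][c:5](-c2ccccc2)[cH:2]1`

A phenyl ring sits on C5. C5 carries a triple bond to N7, and N7 holds S3. N7 bears the positive formal charge and S3 the negative one. So C5, N7 and S3 make a chain of three atoms. In the other molecule, C6 carries the ethoxymethyl group through its methylene end. C2 carries only a hydrogen, at the open end of the triple bond. Two bonds must form: C5-C2 and S3-C6. The product is drawn with a five-membered ring. In that ring the phenyl ring stands on C5 and the ethoxymethyl group stands on C6, with the hydrogen on C2 between them. S3 is bonded to C6, and that settles the drawn orientation.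

The step drawn here, read from left to right, is a 1,3-dipolar cycloaddition of a nitrile sulfide to an alkyne.

I take the structures from B3LYP-D3(BJ)/def2-SVP. The saddle point and the minima on both sides were optimised there, in gas phase. Every other level is a single point on those geometries. I have three questions. How high is the barrier at the geometry's own level? What does each other level give for this one saddle point? How far does each of those numbers stand from the geometry's own?

Here the level is B3LYP-D3(BJ)/def2-SVP in the gas phase, energies are told in electronic energy and a barrier is measured from the separated molecules, save where something else is named.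

I begin at home, with a 6.3 kcal/mol barrier at B3LYP-D3(BJ)/def2-SVP in the gas phase, in electronic energy, above the separated molecules. Now the single points, one name at a time, and I keep that order to the end. The calculation has a 13.5 kcal/mol barrier at B3LYP/6-31G(d)//B3LYP-D3(BJ)/def2-SVP in the gas phase, in electronic energy, above the separated molecules. Next comes a 7.7 kcal/mol barrier at PBE0-D3(BJ)/def2-TZVP//B3LYP-D3(BJ)/def2-SVP in the gas phase, in electronic energy, above the separated molecules. Then I write down an 11.4 kcal/mol barrier at M06-2X/6-311+G(d,p)//B3LYP-D3(BJ)/def2-SVP in the gas phase, in electronic energy, above the separated molecules. The remaining level gives a 12.2 kcal/mol barrier at M06-2X/def2-TZVP//B3LYP-D3(BJ)/def2-SVP in the gas phase, in electronic energy, above the separated molecules.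

What about the far end of the step, with the ring closed? At home I have a -80.5 kcal/mol reaction energy at B3LYP-D3(BJ)/def2-SVP in the gas phase, in electronic energy, between the separate, relaxed molecules of the two sides. The single points begin with a -71.7 kcal/mol reaction energy at B3LYP/6-31G(d)//B3LYP-D3(BJ)/def2-SVP in the gas phase, in electronic energy, between the separate, relaxed molecules of the two sides. Next comes a -89.2 kcal/mol reaction energy at PBE0-D3(BJ)/def2-TZVP//B3LYP-D3(BJ)/def2-SVP in the gas phase, in electronic energy, between the separate, relaxed molecules of the two sides. Then I write down a -78.2 kcal/mol reaction energy at M06-2X/6-311+G(d,p)//B3LYP-D3(BJ)/def2-SVP in the gas phase, in electronic energy, between the separate, relaxed molecules of the two sides. The remaining level gives a -79.3 kcal/mol reaction energy at M06-2X/def2-TZVP//B3LYP-D3(BJ)/def2-SVP in the gas phase, in electronic energy, between the separate, relaxed molecules of the two sides.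

That leaves the third question. I go back to the barrier and set each single point against home, name by name.

In electronic energy in the gas phase, the change from B3LYP-D3(BJ)/def2-SVP to B3LYP/6-31G(d)//B3LYP-D3(BJ)/def2-SVP raises the barrier, counted from the separated molecules, by 7.2 kcal/mol. Next, in electronic energy in the gas phase, the change from B3LYP-D3(BJ)/def2-SVP to PBE0-D3(BJ)/def2-TZVP//B3LYP-D3(BJ)/def2-SVP raises the barrier, counted from the separated molecules, by 1.4 kcal/mol. Then, in electronic energy in the gas phase, the change from B3LYP-D3(BJ)/def2-SVP to M06-2X/6-311+G(d,p)//B3LYP-D3(BJ)/def2-SVP raises the barrier, counted from the separated molecules, by 5.1 kcal/mol. Finally, in electronic energy in the gas phase, the change from B3LYP-D3(BJ)/def2-SVP to M06-2X/def2-TZVP//B3LYP-D3(BJ)/def2-SVP raises the barrier, counted from the separated molecules, by 5.9 kcal/mol.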